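`CS(=O)(=O)[N:4]=[N+:5]=[N-:9].c1cncc([C:3]#[CH:7])c1`

Two bonds have to be made, N4-C7 and N9-C3, and none is drawn as breaking. The drawing to check is `CS(=O)(=O)[N:4]=[N+:5]=[N-:9].c1cncc([C:3]#[CH:7])c1>>CS(=O)(=O)[n:4]1[n:5][n:9][c:3](-c2cccnc2)[cH:7]1`. The step drawn here, read from left to right, is a 1,3-dipolar cycloaddition of an azide to an alkyne.

Take that drawing atom by atom and trust nothing that is absent from it. On the left, N4 carries the methanesulfonyl group through sulfur, N5 stands in the middle of the three nitrogens with a formal plus charge, and N9 stands at the open end with a formal minus charge. N5-N9 is drawn as a double bond. In the other partner, C3 carries the pyridine ring, C7 carries a hydrogen, and C7-C3 is drawn as a triple bond. The labels fix which atom meets which: N4 goes to C7, the carbon with the hydrogen, and N9 goes to C3, the carbon with the pyridine ring. N5 takes no new partner in the drawing; it stays between N4 and N9. The product is drawn with a five-membered ring of three nitrogens and two carbons, with the methanesulfonyl group on one ring nitrogen and the pyridine ring on one ring carbon. C7-C3 and N5-N9 both stand inside that ring on the right.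

Every number needs its basis. One convention comes now: here the level is B3LYP-D3(BJ)/def2-SVP in the gas phase, energies are told in electronic energy and a barrier is measured from the complex of the two partners, save where something else is named. By bond order is meant the Wiberg bond order in the IAO basis, by charge the IAO charge. Along the path the bonds change in one stage.

How long are N4-C7 and N9-C3 on the climb, and what bond order does each carry? At 25% of the stretch of the path in which the bonds change, the electronic energy at B3LYP-D3(BJ)/def2-SVP in the gas phase is 22.1 kcal/mol above the complex of the two partners, with N4-C7 at 2.18 Å (bond order 0.25), N9-C3 at 2.28 Å (0.24).

Where does the transition state lie? The transition state is reached at 29% of the stretch of the path in which the bonds change.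

How far have the bond changes come there, on a measure that counts the bonds themselves? Judged by how far the bond changes have come at the transition state, 23% on average (under 40% early, over 60% late), the transition state is early; the per cent of the stretch says where it lies on the way, which is another measure.

And how high does the energy stand at that transition state? The calculation gives a barrier of 22.3 kcal/mol in electronic energy above the complex of the two partners at B3LYP-D3(BJ)/def2-SVP in the gas phase. Beside it stands a barrier of 25.1 kcal/mol in electronic energy above the complex of the two partners at ωB97M-V/def2-TZVP//B3LYP-D3(BJ)/def2-SVP in the gas phase.

Past the transition state, what has become of N4-C7 and N9-C3? At 75% of the stretch of the path in which the bonds change, the electronic energy at B3LYP-D3(BJ)/def2-SVP in the gas phase is 15.6 kcal/mol below the complex of the two partners, with N4-C7 at 1.62 Å (bond order 0.95), N9-C3 at 1.71 Å (0.92). From the point at 75% of that stretch the energy has 44.9 kcal/mol yet to fall to the minimum at the product end of the path. The calculation arrives at a reaction energy of -60.5 kcal/mol in electronic energy between the minima at the two ends of the path at B3LYP-D3(BJ)/def2-SVP in the gas phase.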